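What is the barrier of the step below in each of two kinds of calculation, does it go with its class, and what does that say for a next step of the class?

The step as drawn is `CC(=O)[N-:9]/[N+:5](C)=[N:4]/C.COC(=O)O[CH:6]=[CH2:3]>>COC(=O)O[C@@H:6]1[N:4](C)[N:5](C)[N:9](C(C)=O)[CH2:3]1`.

As drawn, from left to right, this step is a 1,3-dipolar cycloaddition of an azimine to an alkene.

The azimine is an open chain of three nitrogens, N9, N5 and N4. An acetyl group sits on N9, which carries the formal negative charge. N5, in the middle of the chain, carries a methyl group and the formal positive charge. N4, at the other end, carries a methyl group and is joined to N5 by a double bond. The alkene is vinyl methyl carbonate, with its double bond between C6 and C3. C6 bears one hydrogen and the oxygen of the methyl carbonate group. C3 is a methylene end with two hydrogens.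

The two ends of the nitrogen chain meet the two carbons of the alkene: N4 meets C6, the carbon bearing oxygen, and N9 meets C3, the methylene end. Two bonds form, N4-C6 and N9-C3. N4-N5 drops to a single bond, and C6-C3 drops to a single bond.

New in the product is a saturated ring of five atoms, three nitrogens in a row and two carbons, and the formal charges on N9 and N5 are gone. C6 now bears N4, C3, the carbonate oxygen and one hydrogen, and C3 is a ring methylene bonded to N9.

Both barriers are electronic energies in the gas phase, counted from the separated molecules, on geometries from B3LYP-D3(BJ)/def2-SVP.

This step's barrier reads 4.0 kcal/mol at B3LYP-D3(BJ)/def2-SVP and 11.7 kcal/mol at B3LYP-D3(BJ)/def2-TZVP, a move by +7.7 kcal/mol.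

For that change the class's median is +6.4 kcal/mol over 154 steps computed alike; eight of ten lie between +4.5 kcal/mol and +7.8 kcal/mol; this step lies inside that span.

A next step of this class computed alike: its barrier at B3LYP-D3(BJ)/def2-SVP plus the class's median, give or take 1.9 kcal/mol, is what to expect at B3LYP-D3(BJ)/def2-TZVP: it held in eight of ten or more of these steps.

This step's own sum, 10.4 kcal/mol, misses its barrier at B3LYP-D3(BJ)/def2-TZVP by 1.3 kcal/mol: within the allowance.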